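`COc1ccc([C:5]2=[C:2](C#N)[C@@H:1]3O[C@H:8]2[CH:3]=[CH:9]3)cc1`

Notes to self on one fragmentation with one varied position. The position is C5, and four groups are tried on it: 4-methoxyphenyl, 2-methoxyphenyl, 4-acetylphenyl and 3-methoxyphenyl. The rest of the molecule stays put from member to member, the cyano group on C2 included. The 4-methoxyphenyl member serves as the drawn example: `COc1ccc([C:5]2=[C:2](C#N)[C@@H:1]3O[C@H:8]2[CH:3]=[CH:9]3)cc1>>COc1ccc(-[c:5]2[c:2](C#N)[cH:1]o[cH:8]2)cc1.[CH:9]#[CH:3]`.

What all four share. The reactant, here `COc1ccc([C:5]2=[C:2](C#N)[C@H:1]3[CH:9]=[CH:3][C@@H:8]2O3)cc1`, is a six-membered carbon ring made of C1, C2, C5, C8, C3 and C9, with an oxygen bridging C1 and C8. Two bonds break, C1-C9 and C8-C3, and no bond forms between atoms that were apart. C3 and C9 leave as acetylene, `[CH:9]#[CH:3]`. The oxygen stays on C1 and C8 and ends up in the five-membered ring of the furan `COc1ccc(-[c:5]2[cH:8]o[cH:1][c:2]2C#N)cc1`. Around that ring the drawn bonds shift: C1-C2 rises to a double bond, C5-C8 rises to a double bond, and C2-C5 drops to a single bond. The C3-C9 double bond becomes a triple bond.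

Where does the variation sit? Each group is a phenyl ring bonded to C5, and C5 is bonded to C8, which carries the breaking C8-C3. On the other side, C2 carries the cyano group and is bonded to C1, which carries the breaking C1-C9. The two breaking bonds therefore have different neighbours as drawn.

Grouping by drawing: three members carry a methoxy group and differ only in its place. It stands on the ring carbon next to the attachment point in the 2-methoxyphenyl member, `COc1ccccc1C1=C(C#N)[C@H]2C=C[C@@H]1O2`, and on the carbon beyond that in the 3-methoxyphenyl member, `COc1cccc(C2=C(C#N)[C@@H]3C=C[C@H]2O3)c1`. In the 4-methoxyphenyl member it stands on the carbon opposite the attachment point. The fourth member, 4-acetylphenyl, `CC(=O)c1ccc(C2=C(C#N)[C@H]3C=C[C@@H]2O3)cc1`, has an acetyl group on that opposite carbon. That gives two comparisons: one group moved around the ring, and two groups at one place.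

Open questions. How high is the climb to the saddle point in each member? Which other quantity changes from member to member along with it? And do the two breaking bonds go evenly, with such different neighbours?

Energies need a convention, and here it is: unless something else is named, an energy here is an electronic energy at ωB97M-V/def2-TZVP on geometries from B3LYP-D3(BJ)/def2-SVP in the gas phase, and a barrier is counted from the reactant at its lowest located minimum. For the climb itself, in rising order of the barrier in electronic energy above the reactant at its lowest located minimum at ωB97M-V/def2-TZVP//B3LYP-D3(BJ)/def2-SVP in the gas phase: the 4-acetylphenyl member, 43.5 kcal/mol, and the 3-methoxyphenyl member, 43.6 kcal/mol, and the 2-methoxyphenyl member, 43.8 kcal/mol, and the 4-methoxyphenyl member, 44.0 kcal/mol, about the same. As a single figure, the calculation has a range of 0.5 kcal/mol between the lowest and the highest value of the barrier in electronic energy above the reactant at its lowest located minimum at ωB97M-V/def2-TZVP//B3LYP-D3(BJ)/def2-SVP in the gas phase in the series. A second count of the climb comes with a range of 0.6 kcal/mol between the lowest and the highest value of the barrier in electronic energy above the reactant at its lowest located minimum at B3LYP-D3(BJ)/def2-SVP in the gas phase in the series.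

The first quantity to put beside the climb is the energy of the whole step, from the reactant to the separated furan and acetylene. Across the four members, in rising order of the reaction energy in electronic energy between the separate, relaxed molecules of the two sides at ωB97M-V/def2-TZVP//B3LYP-D3(BJ)/def2-SVP in the gas phase: the 4-acetylphenyl member, 19.2 kcal/mol, and the 2-methoxyphenyl member, 19.7 kcal/mol, and the 3-methoxyphenyl member, 19.8 kcal/mol, and the 4-methoxyphenyl member, 20.2 kcal/mol, about the same.

Now the saddle point itself: how far have the two breaking bonds come there? One convention again: bond orders are Wiberg bond orders in the IAO basis, at B3LYP-D3(BJ)/def2-SVP. For the placing of the saddle point on the path, the transition state is late in all four members.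

Bond by bond, starting from the drawn example: C1-C9 has covered 60% of the way to its product bond order at the transition state of the 4-methoxyphenyl member, and C8-C3 has covered 62% of the way to its product bond order. In the calculation, C8-C3 and C1-C9 are about equally far along at the transition state of the 4-methoxyphenyl member.

Does moving the methoxy group to the carbon next to the attachment point touch this? Here C1-C9 has covered 60% of the way to its product bond order at the transition state of the 2-methoxyphenyl member, and C8-C3 has covered 61% of the way to its product bond order. The verdict for that member is plain: at the transition state of the 2-methoxyphenyl member, C8-C3 and C1-C9 are about equally far along.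

The synchronicity condenses the evenness of the change into one number. The three methoxy members come with a synchronicity of 0.99 at the transition state of the 4-methoxyphenyl member, a synchronicity of 0.99 at the transition state of the 2-methoxyphenyl member and a synchronicity of 0.99 at the transition state of the 3-methoxyphenyl member.

Last comes the acetyl group on the opposite carbon, the second comparison from above. That member has a synchronicity of 0.98 at the transition state of the 4-acetylphenyl member. Its mean over the two bonds completes the check: on average the two breaking bonds stand at 61% of their change in bond order at the transition state of the 4-acetylphenyl member.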